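The question asks which bonds change in the step `CC[c:4]1[cH:1][cH:5][c:11]([O:9][CH2:3][CH:10]=[CH2:12])[cH:7][cH:8]1>>CC[C:4]1=[CH:1][C@H:5]([CH2:12][CH:10]=[CH2:3])[C:11](=[O:9])[CH:7]=[CH:8]1` and how high its barrier is. The oxygen O9 sits on the ring carbon C11 and carries the allyl chain: its methylene carbon C3 is bonded to O9, and its C10-C12 double bond ends in the methylene carbon C12. Next to C11 on the ring stand C5 and C7, each with one hydrogen, and the ethyl group sits on C4, the ring carbon opposite C11. Going round the ring from C11, one meets C5, C1, C4, C8 and C7. Now read along the chain from C5 through C11, O9, C3 and C10 to C12: its two ends, C5 and C12, are the atoms that the drawn product joins. In the product, C12 stands on C5 and C3 is the terminal methylene carbon of the allyl chain, so the chain is attached by its other end. This is a Claisen rearrangement, and the product is a cyclohexadienone.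

The new bond C5-C12 forms, and O9-C3 breaks. C11-O9 rises to a double bond, which is the ketone group of the product. C3-C10 rises to a double bond, and C10-C12 drops to a single bond. In the ring, C5-C11, C5-C1, C11-C7 and C4-C8 each drop to a single bond. C1-C4 rises to a double bond, and C8-C7 rises to a double bond. The ring of six carbons stays closed, its benzene pattern is lost, and C5 holds both its hydrogen and the allyl chain. The ethyl group stays on C4, and C7 keeps its hydrogen. All of these changes belong to the same step, and the ring of the reacting atoms at the saddle point, C5, C11, O9, C3, C10 and C12, is a chair.

Each number in a solvent rests on single points at the gas-phase geometries, in electronic energy at B3LYP-D3(BJ)/def2-SVP, and is set against the gas phase; the barrier is counted from the minimum at the reactant end of the path; up to 0.5 kcal/mol counts as about the same. The calculation finds a barrier of 33.7 kcal/mol in the gas phase for this step. With the conductor-like model, acetonitrile lowers the barrier by 1.7 kcal/mol; toluene lowers it by 0.9 kcal/mol. With SMD, acetonitrile lowers the barrier by 1.1 kcal/mol; toluene lowers it by 0.6 kcal/mol. For acetonitrile SMD leaves the barrier 0.6 kcal/mol above the conductor-like model's, the larger of the two gaps between the models. By charge is meant the IAO charge. The labelled atoms are the ring carbons C1, C4, C5, C7, C8 and C11, the oxygen O9 and the allyl carbons C3, C10 and C12; at them C5-C12 forms, O9-C3 breaks, and C11-O9, C3-C10, C5-C11, C10-C12, C5-C1, C11-C7, C1-C4, C4-C8 and C8-C7 change order. Signs aside, the labelled atoms bear 0.21 e more charge at the transition state than at the reactant end of the path. Of every 100 steps computed alike whose labelled atoms bear over 0.10 e more charge, signs aside, at the transition state, acetonitrile in the conductor-like model lowers the barrier in 64, leaves it about the same in 20 and raises it in 16: this step is one of the 64 with the lower barrier; in SMD acetonitrile lowers this step's barrier.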